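`C/[N:4]=[CH:8]/[C:6](C)=[CH:2]\[O:9][SiH:7](C)C`

N4-Si7 and O9-Si7 are my two bonds in `C/[N:4]=[CH:8]/[C:6](C)=[CH:2]\[O:9][SiH:7](C)C>>C[N:4](/[CH:8]=[C:6](/C)[CH:2]=[O:9])[SiH:7](C)C`: N4-Si7 forms and O9-Si7 breaks. Si7 moves from O9 to N4 and keeps its hydrogen and its two methyl groups. The chain between the two ends has to reorganise as well. N4-C8 drops to a single bond. C8-C6 rises to a double bond. C6-C2 drops to a single bond. C2-O9 rises to a double bond. That is the whole drawn change.

Now the one change in the structure. C6 carries a methyl group here. In the second reactant, `C/[N:4]=[CH:8]/[C:6](=[CH:2]\[O:9][SiH:7](C)C)OC(F)(F)F`, a trifluoromethoxy group stands on C6 in its place, and nothing else differs. That group stands on neither N4, O9 nor Si7. C6 sits in the middle of the chain, two bonds from O9 through C2 and two bonds from N4 through C8. C6 keeps its three neighbours.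

I have three questions. What does the swap do to the barrier? What happens at the transition state to each of my two bonds? Where does each reaction end?

The barrier comes up now. Unless something else is named, an energy here is an electronic energy at ωB97M-V/def2-TZVP on geometries from B3LYP-D3(BJ)/def2-SVP in the gas phase, and a barrier is counted from the reactant at its lowest located minimum. With that settled, I look at the pair. In the calculation, going from the methyl member to the trifluoromethoxy member lowers the barrier in electronic energy above the reactant at its lowest located minimum at ωB97M-V/def2-TZVP//B3LYP-D3(BJ)/def2-SVP in the gas phase by 1.9 kcal/mol, from 7.5 kcal/mol to 5.6 kcal/mol.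

Now the transition states, one bond at a time. I take N4-Si7, the new bond, and then O9-Si7, the one that is lost. Charges are IAO charges and bond orders are Wiberg bond orders in the IAO basis, at B3LYP-D3(BJ)/def2-SVP. How far has each bond come, and what charge sits on N4, O9 and Si7? The two members are about the same in the share of its change in bond order that N4-Si7 has made, the share of its change in bond order that O9-Si7 has made, the charge on N4, the charge on O9 and the charge on Si7, all at the transition state.

Now I look inside one member. Which bond is further along in the methyl member? At the transition state of the methyl member, O9-Si7 is less advanced than N4-Si7. And where on the path does the saddle point stand? The transition state is central in both members.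

Now the end of the step. The products are `C/[C:6]([CH:2]=[O:9])=[CH:8]/[N:4](C)[SiH:7](C)C` and `C[N:4](/[CH:8]=[C:6](\[CH:2]=[O:9])OC(F)(F)F)[SiH:7](C)C`, each with N4-Si7 in place and C2-O9 as a double bond. On the computed energies, the reaction energy in electronic energy between the separate, relaxed molecules of the two sides at ωB97M-V/def2-TZVP//B3LYP-D3(BJ)/def2-SVP in the gas phase for the trifluoromethoxy member, 0.6 kcal/mol, is lower than that for the methyl member, 4.4 kcal/mol.

I take one more look at the two barriers. As computed, the barrier in electronic energy above the reactant at its lowest located minimum at B3LYP-D3(BJ)/def2-SVP in the gas phase for the methyl member, 4.8 kcal/mol, and that for the trifluoromethoxy member, 5.4 kcal/mol, are about the same.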